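For the step `C1CC1[N+:7](=[CH2:5])[O-:2].FC(F)(F)[C:3]#[N:8]>>FC(F)(F)[C:3]1=[N:8][CH2:5][N:7](C2CC2)[O:2]1`, how far along the path from the two reactants to the product does the saddle point lie, how does that go with the reaction energy, and does this step stand with its class?

The ring of atoms in which the bonds change is a ring of five at the saddle point: C5, N7 and O2 come from `C=[N+]([O-])C1CC1`, and C3 and N8 come from `N#CC(F)(F)F`. As drawn, from left to right, this step is a 1,3-dipolar cycloaddition of a nitrone to a nitrile.

In the nitrone, C5 is a methylene end, bearing two hydrogens and joined to N7 by a double bond. N7 carries the formal positive charge and O2 the formal negative charge, and O2 is bonded to N7 alone. The third substituent on N7 is a cyclopropyl group. Its ring of three carbon atoms is drawn unchanged in the product.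

In the nitrile, C3 and N8 share a triple bond. C3 bears a trifluoromethyl group, and N8 is a terminal nitrogen with no substituent. The reacting ends of the nitrone are C5 and O2, the two outer atoms of the chain C5, N7, O2, and each of them meets one atom of the triple bond.

C5-N8 forms, joining the methylene end of the nitrone to the nitrogen of the nitrile. O2-C3 forms, joining the oxygen of the nitrone to the carbon that bears the trifluoromethyl group. These are the two new bonds, and no bond breaks as drawn. C5-N7 drops to a single bond. N8-C3 is drawn as a triple bond in the nitrile and as a double bond in the product. N7-O2 is drawn as a single bond on both sides of the arrow. The product carries no formal charges.

The new ring of the product runs from O2 to C3, on to N8, C5 and N7, and back to O2. In it, C3 bears the trifluoromethyl group and is bonded to O2 and, by the double bond, to N8. C5 is a methylene group between N7 and N8, and N7 bears the cyclopropyl group.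

Energies are electronic, at B3LYP-D3(BJ)/def2-SVP in the gas phase, counted from the complex of the two partners; how far a bond has come means the share made of its change in Wiberg bond order between the path's two ends. This step's barrier is 12.6 kcal/mol and its reaction energy -20.8 kcal/mol. At the saddle point C5-N8 measures 2.13 Å (bond order 0.36) and O2-C3 measures 1.78 Å (bond order 0.50). The 57 steps of its class, computed alike, have a median of 40% for how far the two forming bonds have come at the saddle point, and eight of ten lie between 36% and 42%; here it is 40% on the mean: this step lies inside that span. These steps split at their median reaction energy, -16.6 kcal/mol: the more downhill half has its saddle points at a median of 39%, the other half at 41%: in this class the bonds have come less far at the saddle points of the more downhill steps; this step is of the more downhill half. Its class beside two others computed alike, in the order of their median reaction energies; each gives that median and the median of how far the bonds have come at the saddle points: 88 steps of the kind an allylboration of an aldehyde: -35.9 kcal/mol, 38%; this step's own class, 57 steps: -16.6 kcal/mol, 40%; 114 steps of the kind a retro-Diels-Alder loss of an alkene from a bicyclooctadiene to an arene: -5.2 kcal/mol, 51%. Eight of ten or more of the steps of this step's class keep within 4 points of its median; allow for as much on a next step of the class; less far the more downhill that next step is.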